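Which bonds have to be made and broken in `C[C:6]1=[C:3](c2ccc(C#N)cc2)[CH2:10][CH:9]=[CH:8][CH2:4]1>>C[c:6]1[c:3](-c2ccc(C#N)cc2)[cH:10][cH:9][cH:8][cH:4]1.[H][H]`? The step drawn here, read from left to right, is a loss of dihydrogen from a cyclohexa-1,4-diene to an arene. You have one bond to form, H10-H4, and two bonds to break, H10-C10 and C4-H4. Each of the two broken bonds ties a hydrogen to a ring carbon, and those two hydrogens leave as the second product, `[H][H]`.

What is the reactant? Take `C[C:6]1=[C:3](c2ccc(C#N)cc2)[CH2:10][CH:9]=[CH:8][CH2:4]1` and walk round its six-membered carbon ring: C6, C3, C10, C9, C8, C4, and back to C6. Where are the double bonds? You find two of them, C3-C6 and C8-C9. Between them stand two methylene carbons, C10 and C4, each with two hydrogens: H10 is one of the pair on C10, and H4 is one of the pair on C4. Count along the ring either way and you will see that C10 and C4 are three bonds apart.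

What sits at the reacting atoms? C10 and C4 carry only hydrogens and their ring neighbours. C8 and C9 carry one hydrogen each. C6 bears a methyl group, and C3 bears a phenyl ring with a cyano group para to its bond to C3.

And the ring bonds? Four drawn as single, C10-C3, C10-C9, C6-C4 and C4-C8, gain double-bond character. The two drawn as double, C3-C6 and C8-C9, lose double-bond character. What you get is `C[c:6]1[cH:4][cH:8][cH:9][cH:10][c:3]1-c1ccc(C#N)cc1`, with a new benzene ring in which C10 and C4 now bear one hydrogen each.

Gas phase, electronic energies, barriers from the reactant at its lowest located minimum; the geometries come from B3LYP-D3(BJ)/def2-SVP. This step's barrier is 47.9 kcal/mol at B3LYP/def2-SVP and 45.6 kcal/mol at B3LYP-D3(BJ)/def2-SVP: it moves by -2.3 kcal/mol. Its class, 73 steps computed alike, has a median of -2.3 kcal/mol for that change, with eight of ten from -2.5 kcal/mol to -1.8 kcal/mol: this step lies inside that span. Add the class's median to a barrier at B3LYP/def2-SVP: in eight of ten or more of these steps the sum lay within 0.5 kcal/mol of the barrier at B3LYP-D3(BJ)/def2-SVP; on a next step of the class allow for as much. For this step too the sum came within the allowance: 45.6 kcal/mol, 0.0 kcal/mol from its barrier at B3LYP-D3(BJ)/def2-SVP; taken as it is, the barrier at B3LYP/def2-SVP misses that at B3LYP-D3(BJ)/def2-SVP by 2.3 kcal/mol; this step is one of the 73 steps counted.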